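As a synthetic chemist I look at what sits on the reacting atoms, and the drawing shows it: `[CH:4]#[N+:2][O-:9].C[C:7](C(F)(F)F)=[O:5]>>C[C@@:7]1(C(F)(F)F)[O:9][N:2]=[CH:4][O:5]1`. As drawn, from left to right, this step is a 1,3-dipolar cycloaddition of a nitrile oxide to a carbonyl group.

The left partner, `[CH:4]#[N+:2][O-:9]`, is a nitrile oxide with a bare carbon end: C4 carries one hydrogen and no other substituent, and a triple bond joins it to N2. N2 has the formal positive charge and carries O9, which has the formal negative charge. The chain runs C4, N2, O9, with a hydrogen at one end and an oxygen with no substituent at the other.

The right partner, `C[C:7](=[O:5])C(F)(F)F`, is a ketone. Its carbonyl carbon C7 carries a methyl group and a trifluoromethyl group, and O5 is the carbonyl oxygen, bonded to C7 alone. The three fluorine atoms sit on the carbon next to C7, and none of them is on a reacting atom.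

Two bonds form between the partners. C4-O5 joins the carbon end of the nitrile oxide to the carbonyl oxygen, and O9-C7 joins the oxygen end of the nitrile oxide to the carbonyl carbon. C4-N2 drops to a double bond, and O5-C7 drops to a single bond. At the saddle point the reacting atoms form a ring of five atoms.

The product, `C[C@:7]1(C(F)(F)F)[O:5][CH:4]=[N:2][O:9]1`, has a new ring of five atoms with both oxygens in it, and it carries no formal charges. C4 keeps its hydrogen and now bears O5. C7 now carries four different groups, the methyl group, the trifluoromethyl group, O5 and O9, and is drawn as a stereocentre.

Gas phase, electronic energies, barriers from the separated molecules; the geometries come from B3LYP-D3(BJ)/def2-SVP. This step's barrier reads 15.0 kcal/mol at M06-2X/def2-TZVP and 12.4 kcal/mol at ωB97M-V/def2-TZVP, a move by -2.6 kcal/mol. Its class, 42 steps computed alike, has a median of -3.3 kcal/mol for that change, with eight of ten from -3.6 kcal/mol to -2.8 kcal/mol: this step lies over the upper end of that span. For a next step of this class computed alike: add the class's median to the barrier at M06-2X/def2-TZVP and allow for 0.5 kcal/mol: in eight of ten or more of these steps the sum lay that near the barrier at ωB97M-V/def2-TZVP. For this step the sum did not come within the allowance: 11.7 kcal/mol, 0.7 kcal/mol from its barrier at ωB97M-V/def2-TZVP; without the median added the miss is 2.6 kcal/mol; this step is itself among the 42 steps counted.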